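`CC(=O)[CH:2]=[N+:4]=[N-:6].CC(C)(C)C[C:3]#[CH:7]`

The ring to watch has five atoms, C2, N4, N6, C7 and C3, and the whole change is drawn in one line: `CC(=O)[CH:2]=[N+:4]=[N-:6].CC(C)(C)C[C:3]#[CH:7]>>CC(=O)[C@H:2]1[N:4]=[N:6][CH:7]=[C:3]1CC(C)(C)C`. As drawn, from left to right, this step is a 1,3-dipolar cycloaddition of a diazo compound to an alkyne.

Read the drawing as you would read any scheme on a whiteboard. C2 is the diazo carbon, with the acetyl group and one hydrogen on it, and N6 is the far end of the nitrogen pair. On the alkyne, C7 is the end carbon carrying hydrogen, and C3 carries the methylene group that leads to the tert-butyl group. Two bonds form, C2-C3 and N6-C7. C2-N4 drops to a single bond, and C3-C7 drops to a double bond. The nitrogen pair stays in the new ring, with the acetyl group on C2 and the side chain on C3.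

Anyone planning this step wants to know how high the climb to the saddle point is. From where is that climb counted? Does it move with the method? And what does a surrounding solvent do to it?

What follows is electronic energy at ωB97M-V/def2-TZVP on geometries from B3LYP-D3(BJ)/def2-SVP in the gas phase, with each barrier counted from the separated molecules, wherever nothing else is named. On that count the step faces an 18.7 kcal/mol barrier above the separated molecules, in electronic energy at ωB97M-V/def2-TZVP//B3LYP-D3(BJ)/def2-SVP in the gas phase.

That starting point has the two molecules apart from each other. They can also be taken as already in contact. Here the same saddle point carries a 25.2 kcal/mol barrier above the complex of the two partners, in electronic energy at ωB97M-V/def2-TZVP//B3LYP-D3(BJ)/def2-SVP in the gas phase. And with the method used for the geometries, how far apart do the two zeros lie? Counted from the complex of the two partners the barrier in electronic energy at B3LYP-D3(BJ)/def2-SVP in the gas phase is 8.3 kcal/mol higher than counted from the separated molecules. One caution: in a basis of this size each partner borrows the other's basis functions once the two are close, which lowers the complex and the transition state by a few kcal/mol against the separated molecules (basis-set superposition).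

Now go back to the molecules apart, hold the structures fixed and change only the method. On the geometries optimised at B3LYP-D3(BJ)/def2-SVP, the saddle point's and those of the minima on both sides, the barrier in electronic energy above the separated molecules in the gas phase comes to 14.0 kcal/mol at B3LYP-D3(BJ)/def2-SVP, 12.3 kcal/mol at B3LYP-D3(BJ)/6-31G(d), 19.0 kcal/mol at ωB97X-D/6-311+G(d,p) and 18.7 kcal/mol at ωB97M-V/def2-TZVP. How large is each move from the method used for the geometries? With B3LYP-D3(BJ)/def2-SVP as the reference, B3LYP-D3(BJ)/6-31G(d)//B3LYP-D3(BJ)/def2-SVP gives a barrier, counted from the separated molecules, that is 1.7 kcal/mol lower, in electronic energy in the gas phase. Likewise, with B3LYP-D3(BJ)/def2-SVP as the reference, ωB97X-D/6-311+G(d,p)//B3LYP-D3(BJ)/def2-SVP gives a barrier, counted from the separated molecules, that is 5.0 kcal/mol higher, in electronic energy in the gas phase.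

The last question is the solvent, with two continuum treatments for each of two solvents. For the first solvent, going from the gas phase to a conductor-like polarizable continuum model of toluene at B3LYP-D3(BJ)/def2-SVP, in electronic energy, raises the barrier, counted from the separated molecules, by 1.9 kcal/mol, and going from the gas phase to the SMD (solvation model based on density) continuum model of toluene at B3LYP-D3(BJ)/def2-SVP, in electronic energy, raises the barrier, counted from the separated molecules, by 1.7 kcal/mol. For the second solvent, going from the gas phase to a conductor-like polarizable continuum model of acetonitrile at B3LYP-D3(BJ)/def2-SVP, in electronic energy, raises the barrier, counted from the separated molecules, by 3.4 kcal/mol, and going from the gas phase to the SMD (solvation model based on density) continuum model of acetonitrile at B3LYP-D3(BJ)/def2-SVP, in electronic energy, raises the barrier, counted from the separated molecules, by 2.9 kcal/mol.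

That leaves the end of the path, the closed ring of the drawn product. The calculation gives a reaction energy that comes to -37.9 kcal/mol between the minima at the two ends of the path, in electronic energy at B3LYP-D3(BJ)/def2-SVP in the gas phase. The step has a reaction energy that comes to -41.3 kcal/mol between the minima at the two ends of the path, in electronic energy at ωB97M-V/def2-TZVP//B3LYP-D3(BJ)/def2-SVP in the gas phase.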